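The reactant `O=[C:2]1[CH2:8][CH:7]=[CH:9][C@H:5](C(F)(F)F)[O:1]1` is a six-membered unsaturated lactone. The ring oxygen O1 joins the carbonyl carbon C2 to C5, and C5 also bears the trifluoromethyl group. On the other side of C2 stands the methylene carbon C8, which is bonded to C7. A double bond links C7 and C9, and C9 is the ring neighbour of C5. The products are carbon dioxide, `O=[C:2]=[O:1]`, and the diene `[CH2:8]=[CH:7]/[CH:9]=[CH:5]/C(F)(F)F`, which carries the trifluoromethyl group at one terminus. Two ring bonds are given up in this step: C8-C2 breaks, and C5-O1 breaks. Of the remaining ring bonds, C8-C7 rises to a double bond, C9-C5 rises to a double bond, O1-C2 rises to a double bond, and C7-C9 drops to a single bond. Six ring atoms thus share out their bonds anew, and the ring falls into two molecules.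

From the structures one would expect a cycloreversion through a single saddle point, with no intermediate plateau on the way to the separated fragments. The forecaster reasoned that two sigma bonds must be stretched before the new pi bonds can repay the cost, and it expected the barrier to be set by that cost. The forecaster judged the carbon-oxygen ring bond to be the more polar and the weaker of the two, so it should be the one to run ahead. The forecaster thought that the trifluoromethyl group would resist positive charge on C5 and would damp the difference between the two bonds, but that it should not reverse their order. The forecaster pictured bond breaking and pi-bond formation as balanced at the saddle point, so the saddle point should stand midway along the path.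

The path itself needs two conventions. For the energies, what follows is electronic energy at B3LYP-D3(BJ)/def2-SVP in the gas phase wherever nothing else is named, with each barrier counted from the minimum at the reactant end of the path. For the state of the bonds, the bond orders are of Wiberg's kind, in the IAO basis.

On the way up from the lactone, the things to look at are the two ring bonds on either side of the carboxyl unit: at 24% of the stretch of the path in which the bonds change the electronic energy at B3LYP-D3(BJ)/def2-SVP in the gas phase is 32.3 kcal/mol above the minimum at the reactant end of the path, with C8-C2 at 1.56 Å (bond order 0.90), C5-O1 at 1.86 Å (0.70). Next comes the summit, and with it the question of how high the climb is. At the geometry's own level the path passes over a 43.6 kcal/mol barrier in electronic energy above the minimum at the reactant end of the path at B3LYP-D3(BJ)/def2-SVP in the gas phase. A single-point evaluation on the same geometries yields a 49.7 kcal/mol barrier in electronic energy above the minimum at the reactant end of the path at ωB97M-V/def2-TZVP//B3LYP-D3(BJ)/def2-SVP in the gas phase. On the height of the summit, the blind forecast of 42.0 kcal/mol for the barrier in electronic energy above the minimum at the reactant end of the path at B3LYP-D3(BJ)/def2-SVP in the gas phase lies 1.6 kcal/mol under the calculated value and counts as a hit. Where does this summit stand among the bond changes? The blind forecast that the transition state would be central holds: judged by how far the bond changes have come, the transition state is central.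

Beyond the summit the same two distances are again what to look at, now as the gaps between carbon dioxide and the carbon chain: at 96% of the stretch of the path in which the bonds change the electronic energy at B3LYP-D3(BJ)/def2-SVP in the gas phase is 22.4 kcal/mol above the minimum at the reactant end of the path, with C8-C2 at 2.36 Å (bond order 0.09), C5-O1 at 2.36 Å (0.03). As to the sequence of the two cleavages, the blind forecast that C5-O1 would change before C8-C2 along the path holds: along the path C5-O1 changes before C8-C2. The profile as a whole remains: the forecast that the path would run in one stage holds: the path runs in one stage.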